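`COc1ccc([C:8](=O)[O:9]/[CH:3]=[N:7]/C)cc1>>COc1ccc([C:8](=O)[N:7](C)[CH:3]=[O:9])cc1`

`C/[N:7]=[CH:3]/[O:9][CH:8]=O>>C[N:7]([CH:3]=[O:9])[CH:8]=O`

The two reactions shown share their class: either one, taken from left to right as drawn, is a Mumm rearrangement.

Both reactions share the same four labelled atoms at their centre: C3, N7, O9 and C8. In each, one molecule stands on the left-hand side and one molecule on the right-hand side. On the left-hand side of each reaction, N7 bears a methyl group and is doubly bonded to C3. C3 carries a hydrogen atom and is singly bonded to O9, and O9 is singly bonded to C8, the carbon of a carbonyl group. The right-hand side has a new bond, N7-C8, and the O9-C8 bond is lost. In the same change, C3-N7 drops to a single bond and C3-O9 rises to a double bond, so that N7 carries three carbon atoms on the right-hand side: the methyl carbon, C3 and C8. The one group that is changed is the substituent on C8. In the 4-methoxyphenyl member it is a benzene ring, bound to C8 through the ring carbon opposite the methoxy group; in the hydrogen member it is a hydrogen atom. On both sides of each reaction this group sits on C8, itself an atom whose bonds change.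

Both reaction energies are defined alike: the difference between the reactant and the product, each at its lowest located minimum, with the left-hand side subtracted; what is compared throughout is the electronic reaction energy at B3LYP-D3(BJ)/def2-SVP; structures are not part of the comparison: reactants and products are the gas-phase ones in both media; two reaction energies within 1.0 kcal/mol of each other are too close to call; otherwise the more negative one is named as the lower. The 4-methoxyphenyl member's reaction energy in the gas phase amounts to -19.4 kcal/mol, the hydrogen member's to -23.0 kcal/mol; the hydrogen member's reaction energy is the lower of the two, by 3.6 kcal/mol. Taken in a conductor-like polarizable continuum model of acetonitrile, the reaction energy is -20.0 kcal/mol in the 4-methoxyphenyl member's case and -24.8 kcal/mol in the hydrogen member's, so that the hydrogen member lies 4.8 kcal/mol lower. On paper, the hydrogen member's reaction forwards and the 4-methoxyphenyl member's backwards add up to an exchange, whose energy is the hydrogen member's reaction energy less the 4-methoxyphenyl member's. The 4-methoxyphenyl member's reaction energy shifts by -0.6 kcal/mol between the gas phase and the conductor-like model of acetonitrile; the hydrogen member's shifts by -1.8 kcal/mol; the difference between the two changes by 1.2 kcal/mol, from -3.6 kcal/mol to -4.8 kcal/mol. For this class the count runs over 136 pairs, which draw on 109 reactions: this change of medium shifts a reaction energy by 0.9 kcal/mol and the difference within a pair by 0.7 kcal/mol, median sizes; in eight pairs out of ten the difference changes by at most 1.2 kcal/mol; 96 pairs can be ranked in the gas phase, and in the conductor-like model of acetonitrile the ranking is unchanged in 92, reversed in none and lost, as too close, in 4; this pair is part of that count. If the pair is a new one of this class, take the difference as it stands in the gas phase and use that value in the conductor-like model of acetonitrile: eight pairs out of ten stay within 1.2 kcal/mol; in 92 of the 96 ranked pairs the lower member stays the same; for a single reaction energy the median shift is 0.9 kcal/mol, above the difference's 0.7 kcal/mol yet under two times that; the accuracy of the continuum model is not what these counts test. Held against that rule, this pair's difference changes by 1.2 kcal/mol, within the rule's 1.2 kcal/mol; and the hydrogen member keeps the lower reaction energy from the gas phase to the conductor-like model of acetonitrile.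

How often such an estimate holds was counted on some computed cases of the class; for further cases it may hold less often.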